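The question is how high the barrier of the step below stands, and which number that word names.

The step as drawn is `c1(=N/c2c[n:8]ccc2)/c(c(O)/c1=N\[C@@H](C(C)(C)C)C)O.C[CH2:2][Br:4]>>c1(c(/c(=N/c2ccc[n+:8](c2)[CH2:2]C)c1O)=N\[C@H](C)C(C)(C)C)O.[Br-:4]`. N8 is a ring nitrogen with no substituent, and its two ring neighbours are carbons that each bear a hydrogen. One of those neighbours is joined to the ring carbon that carries the nitrogen linking the ring to the rest of the substrate. Beyond that nitrogen lies a four-membered ring with two hydroxyl groups, and a second nitrogen on that ring bears a carbon with a methyl group and a tert-butyl group. C2 in the bromoethane carries a methyl group, two hydrogens and Br4. Between reactants and products N8-C2 forms and C2-Br4 breaks, which leaves a formal positive charge on N8 and a bromide ion. In kind, the step is an SN2 attack on an alkyl halide by the ring nitrogen of a pyridine-type heteroarene.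

How high is the saddle point, in which kind of energy, and from which zero? To fix the terms, barriers count from the separate molecules, as gas-phase electronic energy, if nothing else is said. Energies and geometries rest on a neural network potential, OrbMol v2. The calculation gives the step a 22.3 kcal/mol barrier above the isolated molecules, in electronic energy. The path began from a single initial conformer.

What becomes of this number in free energy? The treatment of low modes after Grimme gives each vibration an entropy between that of a harmonic oscillator and that of a free rotor, moving toward the rotor as the vibration softens, while zero-point energy and enthalpy stay harmonic. The barrier measured from the separated molecules grows by 13.9 kcal/mol as free energy (298 K, 1 atm, Grimme's treatment of low modes) takes the place of electronic energy. In free energy the computed step has a 36.2 kcal/mol barrier above the isolated molecules, in free energy.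

From where is the barrier counted, then? From the complex of the two partners the electronic barrier is 7.4 kcal/mol higher than from the isolated molecules. This count gives the step a 29.7 kcal/mol barrier above the complex of both partners, in electronic energy. In free energy the step has a 31.0 kcal/mol barrier above the complex of the two partners, in free energy. The potential approximates ωB97M-V/def2-TZVPD.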